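Let us put the reaction on the board as drawn: `O=C(N1CCN(C[C:5]#[CH:4])CC1)Cn1c(=O)c2c(ncn2C)n(c1=O)C.[N:2](C1CCCCC1)=[N+:7]=[N-:8]>>O=C(N1CCN(CC1)C[c:5]1[cH:4][n:2]([n:7][n:8]1)C1CCCCC1)Cn1c(n(c2ncn(C)c2c1=O)C)=O`.

We begin with the groups on the reacting atoms. On the alkyne, C4 is the terminal carbon and carries its hydrogen, while C5 carries a methylene group. That methylene is bonded to a nitrogen of a six-membered ring holding two nitrogens. The other nitrogen of that ring bears an amide carbonyl, and a second methylene ties the carbonyl to a fused bicyclic ring system. On the azide, N2 carries the cyclohexyl ring, N7 is the central nitrogen with the formal positive charge, and N8 is the terminal nitrogen with the formal negative charge.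

In kind, the step is a cycloaddition of an azide to a terminal alkyne that gives the 1,4-triazole.

We write the new bonds on the board: C4-N2 and C5-N8. In the product, the triazole ring bears the cyclohexyl group on N2 and the methylene group on C5, and C4 keeps its hydrogen. The connections C4-C5, N2-N7 and N7-N8 are present on both sides of the arrow, and we want to know what happens to their bond orders.

Both partners have two unlike ends, and that gives us our questions. Are the two new bonds equally long at the saddle point? What bond orders do they carry there? Which partner gives up charge to the other? How large is the barrier, and where does the step finish? A neural network potential named OrbMol v2 yielded geometries and energies. The potential was built to copy ωB97M-V/def2-TZVPD. Geometries and energies both carry a correction from a small network trained on related steps at the potential's target DFT level.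

We take the lengths now: C4-N2 at the transition state, 2.17 Å, is longer than C5-N8, 2.06 Å. In the other picture we have C4-N2 of length 1.35 Å at the product end of the path and C5-N8 at 1.36 Å at the product end of the path.

Before we read the bonds, we note that GFN2-xTB yielded the Wiberg bond orders and the charges. The new bonds show a bond order of 0.25 for C4-N2 at the transition state and a bond order of 0.30 for C5-N8. The bonds of the alkyne and the azide show a bond order of 2.56 for C4-C5, a bond order of 1.49 for N2-N7 and a bond order of 2.02 for N7-N8.

Now we turn to the charge between the partners. The substrate has given up electron density at the saddle point, and the cyclohexyl azide has taken up electron density at the saddle point.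

That leaves the energies. For these, the measure is gas-phase electronic energy, from the complex of both partners. The calculation puts the step at a barrier of 27.6 kcal/mol. For the whole step we write a -65.5 kcal/mol reaction energy from start to end of the path. The barrier counts from a single conformer and arrangement of the partners, and a lower one may exist.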